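Which quantity changes from member to member along with the barrier when one azide meets four terminal alkynes that differ at a single place? The answer starts from the drawn structures, and the methoxymethyl member can stand for all four: `C=CC[N:8]=[N+:4]=[N-:9].COCC[C:7]#[CH:5]>>C=CC[n:8]1[n:4][n:9][c:7](CCOC)[cH:5]1`.

The azide `C=CC[N:8]=[N+:4]=[N-:9]` is common to the whole series. It carries an allyl group on N8, with N4 in the middle of the three nitrogens and N9 at the free end. Each alkyne has a terminal carbon, C5, which bears hydrogen, and an inner carbon, C7, which bears the chain. Two bonds form in every member, N8-C5 and N9-C7, and no atom leaves. The product, `C=CC[n:8]1[cH:5][c:7](CCOC)[n:9][n:4]1`, holds a five-membered ring of N8, N4, N9, C7 and C5, with the allyl group on N8 and the chain on C7. Every member closes this ring with the same connections: N8 goes to the terminal carbon and N9 to the inner one.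

What differs, then? The other three alkynes are `[CH:5]#[C:7]Cc1ccoc1`, `[CH:5]#[C:7]COCC` and `[CH:5]#[C:7]COC(=O)OC`. In all four, C7 carries a methylene carbon, and the varied group is bonded to that methylene, outside the new ring. The members fall into two pairs by the atom bonded to the methylene. Oxygen stands there in the ethoxy and methoxycarbonyloxy members, and carbon stands there in the methoxymethyl and 3-furyl members. Within the first pair, the ethoxy group ends in an ethyl chain, while in the methoxycarbonyloxy group that oxygen is bonded to a carbonyl carbon carrying a methoxy group. Within the second pair, the methoxymethyl member has an extra methylene between the first methylene and its oxygen, and the 3-furyl member has a five-membered ring containing one oxygen, attached through a ring carbon.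

How high is the barrier in each member? For the energies from here on, unless something else is named, an energy here is an electronic energy at ωB97M-V/def2-TZVP on geometries from B3LYP-D3(BJ)/def2-SVP in the gas phase, and a barrier is counted from the separated molecules. In rising order of the barrier in electronic energy above the separated molecules at ωB97M-V/def2-TZVP//B3LYP-D3(BJ)/def2-SVP in the gas phase: the methoxycarbonyloxy member, 17.0 kcal/mol; the ethoxy member, 19.2 kcal/mol, and the 3-furyl member, 19.4 kcal/mol, about the same; the methoxymethyl member, 20.8 kcal/mol.

One quantity at a time can now be set beside these barriers. What does the reaction energy do across the same four members? In rising order of the reaction energy in electronic energy between the separate, relaxed molecules of the two sides at ωB97M-V/def2-TZVP//B3LYP-D3(BJ)/def2-SVP in the gas phase: the methoxycarbonyloxy member, -79.1 kcal/mol; the 3-furyl member, -76.5 kcal/mol, and the methoxymethyl member, -75.9 kcal/mol, and the ethoxy member, -75.6 kcal/mol, about the same.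

Next comes the transition state itself. Bond orders are Wiberg bond orders in the IAO basis and charges are IAO charges, at B3LYP-D3(BJ)/def2-SVP. How far have the new bonds come there? The transition state is early in all four members. Among the members with carbon on the methylene, on average the two forming bonds stand at 22% of their change in bond order at the transition state of the methoxymethyl member, and on average the two forming bonds stand at 22% of their change in bond order at the transition state of the 3-furyl member. Among the members with oxygen on the methylene, on average the two forming bonds stand at 22% of their change in bond order at the transition state of the ethoxy member, and on average the two forming bonds stand at 22% of their change in bond order at the transition state of the methoxycarbonyloxy member.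

Does either new bond stand ahead of the other in any member? At the transition state of the methoxymethyl member, N8-C5 and N9-C7 are about equally far along, and N8-C5 and N9-C7 are about equally far along at the transition state of the 3-furyl member. For the oxygen pair, N8-C5 and N9-C7 are about equally far along at the transition state of the ethoxy member, and N8-C5 and N9-C7 are about equally far along at the transition state of the methoxycarbonyloxy member.

The distances give a second look at the same two bonds. N8-C5 at the transition state of the methoxymethyl member, 2.18 Å, and N9-C7, 2.20 Å, are about the same, and N8-C5 at the transition state of the 3-furyl member, 2.19 Å, and N9-C7, 2.20 Å, are about the same. In the oxygen pair, N8-C5 at the transition state of the ethoxy member, 2.17 Å, and N9-C7, 2.20 Å, are about the same, while N8-C5 at the transition state of the methoxycarbonyloxy member, 2.15 Å, is shorter than N9-C7, 2.23 Å.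

How evenly do the two bonds change? The calculation has a synchronicity of 0.98 at the transition state of the methoxymethyl member, a synchronicity of 0.99 at the transition state of the 3-furyl member and a synchronicity of 0.98 at the transition state of the ethoxy member. Beside these stands a synchronicity of 0.93 at the transition state of the methoxycarbonyloxy member.

One quantity remains: what charges do the alkyne carbons C5 and C7 carry in each member? The optimised structures show a charge of -0.20 e on C5 at the transition state of the methoxymethyl member and a charge of -0.04 e on C7. Beside these stand a charge of -0.20 e on C5 at the transition state of the 3-furyl member and a charge of -0.04 e on C7. Then come a charge of -0.20 e on C5 at the transition state of the ethoxy member and a charge of -0.07 e on C7. The remaining alkyne brings a charge of -0.18 e on C5 at the transition state of the methoxycarbonyloxy member and a charge of -0.06 e on C7.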